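When people quote "the barrier" for this step, which number do they mean?

Let us look at the structures, and take the reaction as drawn: `O=C(C(F)(F)F)[C:3]1=[CH:7][CH2:13][CH2:12][CH:4]=[CH:10]1.N#C/[CH:9]=[CH:1]\C#N>>O=C(C(F)(F)F)[c:3]1[cH:7][cH:13][cH:12][cH:4][cH:10]1.N#C[CH2:9][CH2:1]C#N`. The left-hand molecule has a six-membered ring bearing a trifluoroacetyl group. That group stands on C3. The two neighbouring methylene carbons C13 and C12 carry H13 and H12. In the other molecule, C9 and C1 are joined by a double bond, and each carries a cyano group. The bonds H13-C13 and C12-H12 break, and the bonds H13-C9 and H12-C1 form. C9-C1 drops to a single bond.

As drawn, from left to right, this step is a transfer of two hydrogens from a dihydroarene to an alkene, drawn as one step.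

So there are two open questions. How high is the saddle point of this step, and how does that height change from one kind of energy to the next? To talk about any height, we need a convention: the level is ωB97M-V/def2-TZVP//B3LYP-D3(BJ)/def2-SVP in the gas phase and the energies are given in electronic energy, unless something else is named; a barrier is counted from the separated molecules.

On that convention, the calculation gives the step a barrier in electronic energy above the separated molecules at ωB97M-V/def2-TZVP//B3LYP-D3(BJ)/def2-SVP in the gas phase that comes to 31.7 kcal/mol.

Now take the kinds of energy in turn, beginning with the zero-point energy. Going from electronic energy to electronic energy with zero-point energy at B3LYP-D3(BJ)/def2-SVP in the gas phase lowers the barrier, counted from the separated molecules, by 3.4 kcal/mol. With that term included, the step has a barrier in electronic energy with zero-point energy above the separated molecules at ωB97M-V/def2-TZVP//B3LYP-D3(BJ)/def2-SVP in the gas phase that comes to 28.3 kcal/mol.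

Enthalpy is the next kind. The enthalpy of activation is the heat content of the saddle point minus that of the separated molecules, with vibrational, rotational and translational motion counted in. Going from electronic energy to enthalpy at B3LYP-D3(BJ)/def2-SVP in the gas phase lowers the barrier, counted from the separated molecules, by 3.8 kcal/mol. The step then shows a barrier in enthalpy above the separated molecules at ωB97M-V/def2-TZVP//B3LYP-D3(BJ)/def2-SVP in the gas phase that comes to 27.9 kcal/mol.

Free energy comes after that. Going from electronic energy to free energy (harmonic, 1 atm) at B3LYP-D3(BJ)/def2-SVP in the gas phase raises the barrier, counted from the separated molecules, by 9.4 kcal/mol. In the calculation the step carries a barrier in free energy (harmonic, 1 atm) above the separated molecules at ωB97M-V/def2-TZVP//B3LYP-D3(BJ)/def2-SVP in the gas phase that comes to 41.1 kcal/mol.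

The treatment of the low modes is the next choice. Going from electronic energy to free energy (low modes after Grimme, 1 atm) at B3LYP-D3(BJ)/def2-SVP in the gas phase raises the barrier, counted from the separated molecules, by 10.4 kcal/mol. That treatment gives a barrier in free energy (low modes after Grimme, 1 atm) above the separated molecules at ωB97M-V/def2-TZVP//B3LYP-D3(BJ)/def2-SVP in the gas phase that comes to 42.1 kcal/mol.

The standard state remains. With the harmonic treatment, the new standard state gives a barrier in free energy (harmonic, 1 M) above the separated molecules at ωB97M-V/def2-TZVP//B3LYP-D3(BJ)/def2-SVP in the gas phase that comes to 39.2 kcal/mol. With the low modes after Grimme, it gives a barrier in free energy (low modes after Grimme, 1 M) above the separated molecules at ωB97M-V/def2-TZVP//B3LYP-D3(BJ)/def2-SVP in the gas phase that comes to 40.2 kcal/mol.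

So all of these are the same saddle point, each named by its own kind of energy. And where does the step lead?

The path has a reaction energy of -38.7 kcal/mol in electronic energy between the minima at the two ends of the path at B3LYP-D3(BJ)/def2-SVP in the gas phase.

The step shows a reaction energy of -39.8 kcal/mol in electronic energy between the minima at the two ends of the path at ωB97M-V/def2-TZVP//B3LYP-D3(BJ)/def2-SVP in the gas phase.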